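`O=[C:4]=[C:6](Br)Br.C[C:2]#[CH:3]`

Start with what sits at the reacting atoms as drawn. In dibromoketene, C6 carries two bromine atoms and C4 carries the oxygen, with C4 doubly bonded to both C6 and that oxygen. In propyne, C2 carries the methyl group and C3 carries the terminal hydrogen, and these two carbons share the triple bond. Both molecules are neutral and open-chain. The step as drawn: `O=[C:4]=[C:6](Br)Br.C[C:2]#[CH:3]>>C[C:2]1=[CH:3][C:4](=O)[C:6]1(Br)Br`. The step drawn here, read from left to right, is a [2+2] cycloaddition of a ketene with an alkyne to a cyclobutenone.

Four atoms take part: C4 and C6 from the ketene, C2 and C3 from the alkyne. Two bonds form, each joining a ketene carbon to an alkyne carbon. C6-C2 forms between the carbon with the two bromine atoms and the carbon with the methyl group. C4-C3 forms between the carbon with the oxygen and the carbon with the hydrogen. C6-C4 drops to a single bond, and C3-C2 drops to a double bond. The carbon-oxygen double bond stays as drawn, and so do both carbon-bromine bonds.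

What is new in the product is a ring of four carbons. C6 is now a saturated ring carbon with both bromine atoms, set between C4 and C2. C4 is a ring ketone carbon. C2 and C3 are the two ends of the ring double bond, with the methyl group on C2 and the hydrogen on C3.

On geometries from B3LYP-D3(BJ)/def2-SVP throughout: electronic energies in the gas phase, with barriers from the separated molecules. This step's barrier is 18.4 kcal/mol at M06-2X/def2-TZVP and 18.3 kcal/mol at ωB97M-V/def2-TZVP: it moves by -0.1 kcal/mol. The class's own record, 70 steps computed alike: a median move of -0.8 kcal/mol, eight of ten from -1.5 kcal/mol to +0.3 kcal/mol: this step lies inside that span. For a next step of this class computed alike: add the class's median to the barrier at M06-2X/def2-TZVP and allow for 1.1 kcal/mol: in eight of ten or more of these steps the sum lay that near the barrier at ωB97M-V/def2-TZVP. On this step itself 18.4 kcal/mol with the median added gives 17.6 kcal/mol, 0.7 kcal/mol from the 18.3 kcal/mol at ωB97M-V/def2-TZVP: within that allowance; with nothing added the two barriers lie 0.1 kcal/mol apart; this step is one of the 70 steps counted.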